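`CO[C:6]([O:3][CH2:7][C:8](c1ccc([N+](=O)[O-])cc1)=[CH2:1])=[S:2]`

C6 carries a methoxy group, a sulfur S2 joined by a double bond and the oxygen O3. O3 leads through the methylene carbon C7 to C8, and C8 bears the para-nitrophenyl ring and the alkene end C1. The step as drawn is `CO[C:6]([O:3][CH2:7][C:8](c1ccc([N+](=O)[O-])cc1)=[CH2:1])=[S:2]>>CO[C:6](=[O:3])[S:2][CH2:1][C:8](c1ccc([N+](=O)[O-])cc1)=[CH2:7]`.

The step drawn here, read from left to right, is a concerted [3,3] rearrangement of an O-allylic thiono compound to the S-allylic thiolo compound.

Which bonds have to change? S2-C1 forms and O3-C7 breaks. C6-O3 rises to a double bond and S2-C6 drops to a single bond. C7-C8 rises to a double bond and C8-C1 drops to a single bond. At the saddle point the reacting atoms form a ring of six atoms, in the chair shape.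

How hard should the climb be? The forecaster pictured a transition state with some polar character. It expected the allyl fragment to be partly cationic and the fragment around C6 to be partly anionic. It reasoned that the nitro group would slightly destabilise positive charge at the allyl centre. That should put the barrier above that of an unsubstituted allyl system.

And where should the step end? The forecaster reasoned that a carbon-sulfur double bond and a carbon-oxygen single bond would be traded for a carbon-oxygen double bond and a carbon-sulfur single bond. It judged the carbonyl much stronger against its single bond than the thiocarbonyl against its own. The step should therefore run clearly downhill. The forecaster assumed that the ring would add little differential stabilisation to the minima.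

Now for the height of the saddle point. The level is ωB97M-V/def2-TZVP//B3LYP-D3(BJ)/def2-SVP in the gas phase and the energies are given in electronic energy, unless something else is named; a barrier is counted from the reactant at its lowest located minimum. The calculation finds a barrier of 31.5 kcal/mol in electronic energy above the reactant at its lowest located minimum at ωB97M-V/def2-TZVP//B3LYP-D3(BJ)/def2-SVP in the gas phase. The blind forecast of 25.0 kcal/mol for the barrier in electronic energy above the reactant at its lowest located minimum at ωB97M-V/def2-TZVP//B3LYP-D3(BJ)/def2-SVP in the gas phase came out 6.5 kcal/mol too low.

What becomes of that number as the kind of energy changes? Next in line stands a barrier of 29.8 kcal/mol in electronic energy with zero-point energy above the reactant at its lowest located minimum at ωB97M-V/def2-TZVP//B3LYP-D3(BJ)/def2-SVP in the gas phase.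

The enthalpy of activation is the heat taken up at constant pressure in going from the reactant to the saddle point. For this step the computed value is a barrier of 29.6 kcal/mol in enthalpy above the reactant at its lowest located minimum at ωB97M-V/def2-TZVP//B3LYP-D3(BJ)/def2-SVP in the gas phase.

One kind further on lies a barrier of 30.3 kcal/mol in free energy (harmonic, 1 atm) above the reactant at its lowest located minimum at ωB97M-V/def2-TZVP//B3LYP-D3(BJ)/def2-SVP in the gas phase. A different treatment of the low modes yields a barrier of 30.1 kcal/mol in free energy (low modes after Grimme, 1 atm) above the reactant at its lowest located minimum at ωB97M-V/def2-TZVP//B3LYP-D3(BJ)/def2-SVP in the gas phase. Changing the standard state gives a barrier of 30.3 kcal/mol in free energy (harmonic, 1 M) above the reactant at its lowest located minimum at ωB97M-V/def2-TZVP//B3LYP-D3(BJ)/def2-SVP in the gas phase. With the low modes treated the other way, the same change gives a barrier of 30.1 kcal/mol in free energy (low modes after Grimme, 1 M) above the reactant at its lowest located minimum at ωB97M-V/def2-TZVP//B3LYP-D3(BJ)/def2-SVP in the gas phase.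

Where does the step lead? The path ends with a reaction energy of -10.7 kcal/mol in electronic energy between the minima at the two ends of the path at ωB97M-V/def2-TZVP//B3LYP-D3(BJ)/def2-SVP in the gas phase. The same path also has a reaction energy of -10.2 kcal/mol in electronic energy between the minima at the two ends of the path at B3LYP-D3(BJ)/def2-SVP in the gas phase. The last entry is a reaction energy of -16.8 kcal/mol in electronic energy between the separate, relaxed molecules of the two sides at ωB97M-V/def2-TZVP//B3LYP-D3(BJ)/def2-SVP in the gas phase. The blind forecast of -13.0 kcal/mol for the reaction energy in electronic energy between the separate, relaxed molecules of the two sides at ωB97M-V/def2-TZVP//B3LYP-D3(BJ)/def2-SVP in the gas phase came out 3.8 kcal/mol too high.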